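In `CCC[c:6]1[n:4][n:8][n:1](C)[n:5]1>>CCC[C:6]#[N+:5][N-:1]C.[N:4]#[N:8]`, a propyl group sits on ring carbon C6 and a methyl group on ring nitrogen N1. As drawn, from left to right, this step is a loss of dinitrogen from a 2,5-disubstituted tetrazole to a nitrile imine. The reactant ring has five atoms: C6, N4, N8, N1 and N5, in that order, with N5 closing the ring back to C6. N4 and N8 are the adjacent pair of ring nitrogens and carry no substituent; N5, the nitrogen between C6 and N1, carries none either. Two ring bonds break in this step: C6-N4 and N1-N8. That cuts the N4-N8 unit out of the ring as dinitrogen, and N8-N4 is drawn as a triple bond in that molecule. The remaining open chain runs from the propyl group through C6 and N5 to N1 and its methyl group. C6-N5 is drawn there as a triple bond, N5 bears a formal positive charge, and N1 bears a formal negative charge. Both barriers count from the minimum at the reactant end of the path, at B3LYP-D3(BJ)/def2-SVP, with geometries and harmonic frequencies of that level, as an ideal gas at 298.15 K and 1 atm; in this class one molecule passes through the saddle point. A free energy of activation holds more than the electronic barrier: the changes in zero-point energy and thermal enthalpy, and the entropy change times minus the temperature. The electronic barrier of this step, 43.9 kcal/mol, becomes 40.0 kcal/mol in free energy: the correction amounts to -3.9 kcal/mol. One molecule keeps its translation and nearly all its rotation: the entropy term alone comes to -0.7 kcal/mol. Over 61 counted steps of the class: a median correction of -4.3 kcal/mol, -4.9 kcal/mol to -3.9 kcal/mol for four in five; this step's correction lies at the upper end of that range. With only the electronic barrier of a further step in hand: take off 4.3 kcal/mol, keep 0.6 kcal/mol as margin; at least four of five counted steps lay inside. Here: 43.9 kcal/mol less 4.3 kcal/mol leaves 39.6 kcal/mol, against 40.0 kcal/mol computed: 0.4 kcal/mol apart, inside the margin.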